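`C[S:3]C.C1CCC([C:7](=[O:2])[O:8][OH:9])C1`

As drawn, S3 bears two methyl groups. Across from it stands the peracid: C7 carries a cyclopentyl group, a double bond to O2 and a single bond to O8. O8 is joined to O9, and O9 bears H9, so the oxygen-oxygen link sits one atom away from the carbonyl carbon. The reaction as drawn is `C[S:3]C.C1CCC([C:7](=[O:2])[O:8][OH:9])C1>>C[S:3](C)=[O:9].C1CCC([C:7]([OH:2])=[O:8])C1`.

The step drawn here, read from left to right, is an oxidation of a sulfide or thiophene at sulfur by a peracid.

Reading across the arrow, S3-O9 and H9-O2 form, while O9-H9 and O9-O8 break. C7-O2 drops to a single bond and O8-C7 rises to a double bond. O9 thus ends on sulfur, and H9 ends on the oxygen that began as the carbonyl oxygen.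

The forecaster reasoned that this sulfur should be a soft and polarizable nucleophile. It reasoned that the weak oxygen-oxygen bond and the acidic proton should allow a low-energy path for the oxygen transfer. The forecaster judged the cyclopentyl group too remote from the reacting oxygens to change much. The forecaster expected the step to give off energy because a weak oxygen-oxygen bond would give way to a strong and polar sulfur-oxygen bond.

How high the saddle point lies is the next question. Unless something else is named, an energy here is an electronic energy at ωB97M-V/def2-TZVP on geometries from B3LYP-D3(BJ)/def2-SVP in the gas phase, and a barrier is counted from the separated molecules. For this climb, the calculation gives a barrier of 15.1 kcal/mol in electronic energy above the separated molecules at ωB97M-V/def2-TZVP//B3LYP-D3(BJ)/def2-SVP in the gas phase. The blind forecast of 12.0 kcal/mol for the barrier in electronic energy above the separated molecules at ωB97M-V/def2-TZVP//B3LYP-D3(BJ)/def2-SVP in the gas phase came out 3.1 kcal/mol too low.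

Zero-point energy is the vibrational energy that a molecule keeps even in its lowest vibrational state. With that term included, the saddle point stands at a barrier of 14.9 kcal/mol in electronic energy with zero-point energy above the separated molecules at ωB97M-V/def2-TZVP//B3LYP-D3(BJ)/def2-SVP in the gas phase. Enthalpy comes next, with a barrier of 15.0 kcal/mol in enthalpy above the separated molecules at ωB97M-V/def2-TZVP//B3LYP-D3(BJ)/def2-SVP in the gas phase.

Free energy is the following kind, and the harmonic treatment yields a barrier of 24.7 kcal/mol in free energy (harmonic, 1 atm) above the separated molecules at ωB97M-V/def2-TZVP//B3LYP-D3(BJ)/def2-SVP in the gas phase. Going from electronic energy to free energy (harmonic, 1 atm) at B3LYP-D3(BJ)/def2-SVP in the gas phase raises the barrier, counted from the separated molecules, by 9.6 kcal/mol. The treatment of the low modes enters with a barrier of 26.4 kcal/mol in free energy (low modes after Grimme, 1 atm) above the separated molecules at ωB97M-V/def2-TZVP//B3LYP-D3(BJ)/def2-SVP in the gas phase.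

The standard state is the remaining choice. In the harmonic treatment it brings a barrier of 22.8 kcal/mol in free energy (harmonic, 1 M) above the separated molecules at ωB97M-V/def2-TZVP//B3LYP-D3(BJ)/def2-SVP in the gas phase. Alongside the Grimme treatment of the low modes it brings a barrier of 24.5 kcal/mol in free energy (low modes after Grimme, 1 M) above the separated molecules at ωB97M-V/def2-TZVP//B3LYP-D3(BJ)/def2-SVP in the gas phase.

What remains is where the step leads. The path ends with a reaction energy in electronic energy between the minima at the two ends of the path at ωB97M-V/def2-TZVP//B3LYP-D3(BJ)/def2-SVP in the gas phase that comes to -52.2 kcal/mol. The geometry method returns a reaction energy in electronic energy between the minima at the two ends of the path at B3LYP-D3(BJ)/def2-SVP in the gas phase that comes to -41.6 kcal/mol. The two sides also show a reaction energy in electronic energy between the separate, relaxed molecules of the two sides at ωB97M-V/def2-TZVP//B3LYP-D3(BJ)/def2-SVP in the gas phase that comes to -43.9 kcal/mol. The blind forecast of -50.0 kcal/mol for the reaction energy in electronic energy between the separate, relaxed molecules of the two sides at ωB97M-V/def2-TZVP//B3LYP-D3(BJ)/def2-SVP in the gas phase came out 6.1 kcal/mol too low.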